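`[Au+:3]<-1(<-[C:2](CN[C:6](c2ccc(-c3cc(cc(c3)C(C)(C)C)C(C)(C)C)nc2)=[O:1])#[CH:5]1)<-[C:4]1N(C=CN1C(C)C)C(C)C`

C4 stays on Au3 on both sides of this step, and the pyridine ring keeps its di-tert-butylphenyl group throughout. Here is the step. `[Au+:3]<-1(<-[C:2](CN[C:6](c2ccc(-c3cc(cc(c3)C(C)(C)C)C(C)(C)C)nc2)=[O:1])#[CH:5]1)<-[C:4]1N(C=CN1C(C)C)C(C)C>>[Au:3](/[CH:5]=[C:2]1/[O:1][C:6](c2cnc(-c3cc(cc(C(C)(C)C)c3)C(C)(C)C)cc2)=[NH+]C1)<-[C:4]1N(C=CN1C(C)C)C(C)C`. What happens here is the attack of an amide oxygen on an alkyne bound to gold. The alkyne is terminal: C5 carries a hydrogen, and C2 carries the methylene group that leads to the amide nitrogen. C6 is the amide carbon, O1 is its oxygen, and C6 sits on the pyridine ring. Both energies and geometries were computed with OrbMol v2, a neural network potential. The ligands of Au3 at the start include a diisopropyl imidazolylidene carbene. In the drawing of the start, Au3 holds C5 and C2 together, side-on. The system is a cation with one charge, taken without a counterion. The drawing puts the plus sign on Au3 at the start and on the nitrogen at the end, where that nitrogen also carries a hydrogen. In the drawing C2-O1 forms while Au3-C2 breaks. At the end Au3 sits on C5 alone as a vinyl gold. O1, C6, the nitrogen, the methylene carbon and C2 make a five-membered ring, in which O1-C6 has become single and the bond from C6 to the nitrogen double, and a double bond joins C5 to C2 outside that ring.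

The drawing leaves the path open. How far has O1 travelled toward C2 at the top of the barrier, and has Au3 already begun to leave C2? Has Au3 tightened on C5 by then, and how far has it swung at C5? Does the line through C4, Au3 and C5 hold straight? Do the alkyne and the carbonyl feel the attack yet?

C2-O1 is 2.15 Å at the top of the barrier and 1.46 Å in the final form. Au3-C2 is 2.64 Å at the top of the barrier, against 2.27 Å in the starting form and 3.00 Å in the final form. At the top of the barrier Au3-C5 reads 2.10 Å; it is 2.21 Å in the starting form and 2.04 Å in the final form. The angle Au3-C5-C2 is 77° in the starting form, 101° at the top of the barrier and 125° in the final form. The angle C4-Au3-C5 moves from 175° at the top of the barrier to 179° in the final form. At the top of the barrier C5-C2 measures 1.24 Å; it is 1.22 Å in the starting form and 1.31 Å in the final form. O1-C6 runs from 1.22 Å in the starting form to 1.23 Å at the top of the barrier and to 1.29 Å in the final form.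

OrbMol v2 imitates ωB97M-V/def2-TZVPD; a small network taught at that level on like steps corrected its electronic energies. Now for the energy of the step. Barriers are counted from the starting minimum, in gas-phase electronic energy. The attack of O1 on C2 costs a barrier that comes to 13.2 kcal/mol. The barrier comes from one starting conformer. The vinyl gold product faces a return barrier of 17.7 kcal/mol. The end lies 4.5 kcal/mol below the start.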